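The question is which bonds change in the step `OC[C:5]([S:7][CH2:4][CH:1]=[CH2:6])=[CH2:8]>>OC[C:5](=[S:7])[CH2:8][CH2:6][CH:1]=[CH2:4]`, what its barrier is at two levels of calculation, and where it stands among the steps of its class.

C8-C6 has to be made and S7-C4 has to be broken. The step drawn here, read from left to right, is a Claisen-type [3,3]-sigmatropic rearrangement of an allyl vinyl or allyl aryl ether, sulfide or amine.

The reactant is an open-chain sulfide, and S7 carries two carbon chains. One is the allyl chain: the methylene C4 is bonded to sulfur and to the methine C1, and C1 is double-bonded to the terminal methylene C6. The other is the vinyl unit: C5 is bonded to sulfur and double-bonded to the terminal methylene C8. C5 also bears a hydroxymethyl group, the one substituent on the reacting atoms, and neither its carbon nor its oxygen has a bond on the list of changes. C4, C1, C6 and C8 carry only hydrogen apart from their chain bonds.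

The new bond C8-C6 joins the two terminal methylene carbons. S7-C4 breaks, so sulfur parts from the allyl chain. C5-S7 rises to a double bond and C4-C1 rises to a double bond, while C8-C5 drops to a single bond and C1-C6 drops to a single bond. At the saddle point S7, C5, C8, C6, C1 and C4 form a ring of six atoms, with a boat shape. New in the product are a thione at C5, a link between the methylene carbons C8 and C6, and a terminal alkene in which C4 is the methylene end.

Geometries from B3LYP-D3(BJ)/def2-SVP; on them electronic energies in the gas phase, barriers from the reactant at its lowest located minimum. From B3LYP/def2-SVP to B3LYP-D3(BJ)/def2-SVP this step's barrier goes from 23.8 kcal/mol to 21.7 kcal/mol: by -2.1 kcal/mol. That move has a median of -3.3 kcal/mol in its class (2,091 steps computed alike) and runs from -5.2 kcal/mol to -1.6 kcal/mol in eight of ten: this step lies inside that span. A next step of this class computed alike: its barrier at B3LYP/def2-SVP plus the class's median, give or take 1.9 kcal/mol, is what to expect at B3LYP-D3(BJ)/def2-SVP: it held in eight of ten or more of these steps. This step's own sum, 20.5 kcal/mol, misses its barrier at B3LYP-D3(BJ)/def2-SVP by 1.2 kcal/mol: within the allowance.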